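The step is drawn as `COc1ccc(/[CH:8]=[N+:5](/C)[O-:7])cc1.C[C:4]#[C:9]Br>>COc1ccc([C@@H:8]2[N:5](C)[O:7][C:9](Br)=[C:4]2C)cc1`. On the left, C8 carries one hydrogen and an aryl ring with a methoxy group in the para position, and a double bond joins it to N5. N5 bears a methyl group and O7, and the drawing puts a formal positive charge on N5 and a formal negative charge on O7. In the second molecule a triple bond joins C4 and C9, with a methyl group on C4 and a bromine on C9.

Reading across the arrow, two bonds form: C8-C4 and O7-C9. C8-N5 drops to a single bond. C4-C9 is triple on the left and double on the right. The right-hand side carries no formal charges, and N5 there has three single bonds, to C8, to O7 and to its methyl group. The aryl ring stays on C8, the methyl group on C4 and the bromine on C9. The product holds a ring of five atoms.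

The step drawn here, read from left to right, is a 1,3-dipolar cycloaddition of a nitrone to an alkyne.

Here the level is B3LYP-D3(BJ)/def2-SVP in the gas phase, energies are told in electronic energy and a barrier is measured from the complex of the two partners, save where something else is named. The charges are IAO charges and the bond orders are of Wiberg's kind, in the IAO basis. The atoms to look at are C8 and C4, and O7 and C9, the ends of the two new bonds. 3% into the stretch of the path in which the bonds change, the electronic energy at B3LYP-D3(BJ)/def2-SVP in the gas phase stands at 9.8 kcal/mol above the complex of the two partners; C8-C4 is 2.72 Å long (bond order 0.05), O7-C9 is 2.46 Å long (0.07).

Where on the path does the transition state lie? 41% of the stretch of the path in which the bonds change lies before the transition state.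

Is it early or late when judged by the bond orders? Early or late is judged here by the bond orders: on average the two forming bonds have come 31% of their way at the transition state (early under 40%, late over 60%), which makes it early; the place on the way, in per cent of the stretch, is a second measure.

How high is it? For this transition state the calculation finds a barrier that comes to 18.9 kcal/mol above the complex of the two partners, in electronic energy at B3LYP-D3(BJ)/def2-SVP in the gas phase. Beside that figure stands a barrier that comes to 21.5 kcal/mol above the complex of the two partners, in electronic energy at ωB97M-V/def2-TZVP//B3LYP-D3(BJ)/def2-SVP in the gas phase.

Do C8-C4 and O7-C9 change one after the other, or side by side? Along the path O7-C9 and C8-C4 change together. The path runs in one stage.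

Which of the two has come further at the transition state? O7-C9 and C8-C4 are about equally far along at the transition state.

And where along the stretch does each of them reach the midpoint of its change? C8-C4 is half changed at 56% of the stretch of the path in which the bonds change, and O7-C9 is half changed at 56% of that stretch.

The path goes on past the transition state. The bonds to look at now are C8-C4 and O7-C9. 97% into the stretch of the path in which the bonds change, the electronic energy at B3LYP-D3(BJ)/def2-SVP in the gas phase stands at 24.1 kcal/mol below the complex of the two partners; C8-C4 is 1.63 Å long (bond order 0.90), O7-C9 is 1.44 Å long (0.97). From the point at 97% of that stretch the energy has 14.0 kcal/mol yet to fall to the minimum at the product end of the path. The step as drawn has a reaction energy of -38.1 kcal/mol between the minima at the two ends of the path, in electronic energy at B3LYP-D3(BJ)/def2-SVP in the gas phase.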